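`C[C:6](F)=[C:8]=O.C[C:9]1=[CH:1]C1>>C[C@:6]1(F)[C:8](=O)[C@H:1]2C[C@@:9]12C`

`C[C:6](C)=[C:8]=O.C[C:9]1=[CH:1]C1>>C[C:6]1(C)[C:8](=O)[C@@H:1]2C[C@:9]12C`

One class holds both reactions shown: taken from left to right as drawn, either one is a [2+2] cycloaddition of a ketene with an alkene to a cyclobutanone.

The fluoro member and the methyl member have the same alkene on the left-hand side: a cyclopropene whose ring double bond joins C9, which carries a methyl group, to C1, which carries a hydrogen. Beside it stands a ketene, with C6 doubly bonded to C8 and C8 doubly bonded to oxygen. The right-hand side of each member is a single bicyclic ketone, a cyclobutanone with a three-membered ring fused to it. Two bonds are new there, C6-C9 and C8-C1. C6-C8 drops to a single bond, and C1-C9 drops to a single bond. The one changed group is on C6: the fluoro member has a fluorine there, the methyl member a methyl group, and a further methyl group on C6 is common to both. On each side of the reaction, the changed group stands directly on an atom whose bonds change.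

The structures of reactants and products were optimised once, in the gas phase, and both media use them; right-hand side less left-hand side, taken between the separate, relaxed molecules of the two sides: that is either member's reaction energy; the four reaction energies are electronic energies, computed at B3LYP-D3(BJ)/def2-SVP; reaction energies are ranked with their signs, the more negative being the lower, and not ranked at 1.0 kcal/mol or less apart.

The fluoro member has a reaction energy of -68.0 kcal/mol in the gas phase, the methyl member one of -53.4 kcal/mol; the two differ by 14.6 kcal/mol, with the fluoro member the lower.

The reaction energies in a conductor-like polarizable continuum model of acetonitrile are -70.2 kcal/mol (the fluoro member) and -55.0 kcal/mol (the methyl member); the difference comes to 15.2 kcal/mol, and the lower value belongs to the fluoro member.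

Run the methyl member's reaction forwards and the fluoro member's backwards, on paper: the energy of that exchange is the methyl member's reaction energy less the fluoro member's.

The fluoro member's reaction energy shifts by -2.2 kcal/mol between the gas phase and the conductor-like model of acetonitrile; the methyl member's shifts by -1.6 kcal/mol: the difference goes from +14.6 kcal/mol to +15.2 kcal/mol, a change of 0.6 kcal/mol.

From 58 reactions of this class 45 pairs were formed and counted: this change of medium shifts a reaction energy by 1.5 kcal/mol and the difference within a pair by 0.5 kcal/mol, median sizes; in eight pairs out of ten the difference changes by at most 0.8 kcal/mol; 39 pairs can be ranked in the gas phase, and in the conductor-like model of acetonitrile the ranking is unchanged in 39, reversed in none and lost, as too close, in none; this pair is part of that count.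

If a further pair from the class is to be judged, take the difference as it stands in the gas phase and use that value in the conductor-like model of acetonitrile: eight pairs out of ten stay within 0.8 kcal/mol; in 39 of the 39 ranked pairs the lower member stays the same; the 0.5 kcal/mol of a difference compares with 1.5 kcal/mol for a reaction energy on its own: at least double; whether the continuum model is right in itself, these counts do not say.

This pair's own difference changes by 0.6 kcal/mol between the two settings, within the rule's 0.8 kcal/mol; the ranking is the same both times: the fluoro member lies lower in the gas phase and in the conductor-like model of acetonitrile.

How often such an estimate holds was counted on some computed cases of the class; for further cases it may hold less often.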